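Student: When the formyl hydrogen of formamide ends up on the other molecule, where along the way does it change hands, and what does the climb cost?

Tutor: Let us start with what the drawn structures show. One partner is `C[CH:6]=[N+:2]=[CH-:7]`. Its central nitrogen N2 carries a formal positive charge and is drawn with a double bond to each neighbour. On one side stands C6, which bears a methyl group and a hydrogen. On the other side stands C7, a terminal carbon with one hydrogen and a formal negative charge. The other partner is `N[CH:9]=O`. Its carbon C9 holds an amino group, a doubly bonded oxygen and the hydrogen H9.

Now look at the product, `C[CH:6]([N:2]=[CH2:7])[C:9](N)=O`. The former H9 is attached to C7, which has become a methylene end doubly bonded to N2. C9, still carrying its amino group and its oxygen, is attached to C6. Reading the two sides against each other gives the list of changes. C7-H9 forms. C6-C9 forms. C9-H9 breaks. C6-N2 drops to a single bond. The atoms C7, N2, C6, C9 and H9 make up the ring of five atoms at the transition state.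

That leaves open questions. Where do the atoms stand at a point on the climb? How high is the top, and where on the path does it lie? Do the changes come in a single sweep or in separate phases? And what is left to do near the product end?

Two conventions come ahead of any value. On the energies, barriers are counted from the complex of the two partners; unless something else is named they are given in electronic energy, in the gas phase, at B3LYP-D3(BJ)/def2-SVP. On the bonding, bond orders are Wiberg bond orders in the IAO basis and charges are IAO charges.

Take a point on the climb, and look at the distance from H9 to each of its two carbons and at the gap between C6 and C9: 25% into the stretch of the path in which the bonds change, the electronic energy at B3LYP-D3(BJ)/def2-SVP in the gas phase stands at 21.4 kcal/mol above the complex of the two partners; C7-H9 is 1.77 Å long (bond order 0.13), C6-C9 is 2.43 Å long (0.11), C9-H9 is 1.14 Å long (0.79).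

Next, the top. In the calculation, the transition state lies at 46% of the stretch of the path in which the bonds change, and judged by how far the bond changes have come, the transition state is early. The saddle point stands for a barrier in electronic energy above the complex of the two partners at B3LYP-D3(BJ)/def2-SVP in the gas phase that comes to 29.1 kcal/mol. A single-point energy on the same geometry yields a barrier in electronic energy above the complex of the two partners at ωB97M-V/def2-TZVP//B3LYP-D3(BJ)/def2-SVP in the gas phase that comes to 30.7 kcal/mol.

As for sweep or phases, along the path the bonds change in one stage.

Finally, go to the product end and ask the same things of the molecule. Where is H9 now, and how close have C6 and C9 come? Here, 98% into the stretch of the path in which the bonds change, the electronic energy at B3LYP-D3(BJ)/def2-SVP in the gas phase stands at 21.6 kcal/mol below the complex of the two partners; C7-H9 is 1.11 Å long (bond order 0.92), C6-C9 is 1.83 Å long (0.80), C9-H9 is 2.19 Å long (0.02).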